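A: What the forecaster saw were the structures, the bonds that change, the level and the medium. It saw no number of the calculation. The step as drawn is `C[CH:5](C)[C@@:4](C)(O)[C:6](N)=O>>C[C:5](C)=[C:4](C)O.N[CH:6]=O`.

B: What can anyone read off that drawing?

A: C4 carries a methyl group, a hydroxyl group, the amide carbon C6 and C5. C5 carries two methyl groups and H5. Across the arrow the former H5 sits on C6, and C4 and C5 are joined by a double bond.

B: Which bonds change?

A: C6-H5 forms, while C5-H5 and C4-C6 break, and C4-C5 rises to a double bond. The amide carbon leaves with H5 as one product, `NC=O`, and the other product is `C[C:5](C)=[C:4](C)O`, with the hydroxyl group still on C4.

B: The hydrogen moves from C5 to C6, and both carbons are bonded to C4. What did the forecaster make of that?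

A: The forecaster reasoned that H5 would cross from C5 to C6 in a ring of four atoms with C4. It argued that the hydrogen would bond poorly to both carbons during that crossing and that its orbitals would be badly aligned. The forecaster thought that this passage would set the height of the barrier.

B: Would the substituents help?

A: The forecaster judged that the methyl groups and the hydroxyl group should ease the step. It expected that they would only trim the cost of the crossing.

B: And the look of the saddle point?

A: The forecaster assumed that the reaction would be uphill overall. It reasoned that this would push the transition state toward the product side. It expected a late transition state, with C4-C6 far along in breaking and C6-H5 largely formed.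

B: Now the calculation. How high is the step?

A: The level is ωB97M-V/def2-TZVP//B3LYP-D3(BJ)/def2-SVP in the gas phase and the energies are given in electronic energy, unless something else is named; a barrier is counted from the minimum at the reactant end of the path. On the geometries optimised at B3LYP-D3(BJ)/def2-SVP, the saddle point's and those of the minima on both sides, the barrier in electronic energy above the minimum at the reactant end of the path in the gas phase comes to 89.4 kcal/mol at B3LYP-D3(BJ)/def2-SVP, 91.6 kcal/mol at M06-2X/def2-TZVP and 91.2 kcal/mol at ωB97M-V/def2-TZVP. The blind forecast of 72.0 kcal/mol for the barrier in electronic energy above the minimum at the reactant end of the path at ωB97M-V/def2-TZVP//B3LYP-D3(BJ)/def2-SVP in the gas phase came out 19.2 kcal/mol too low.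

B: And the two ends of the path, set against each other?

A: The calculation assigns the step an 18.8 kcal/mol reaction energy in electronic energy between the minima at the two ends of the path at ωB97M-V/def2-TZVP//B3LYP-D3(BJ)/def2-SVP in the gas phase.

B: How long is the carbon-carbon bond that breaks?

A: The optimised structures have C4-C6 at 1.55 Å at the reactant end of the path and C4-C6 at 1.69 Å at the transition state. The forecast of 2.15 Å for C4-C6 came out 0.46 Å too long.

B: And the bond that H5 makes to the amide carbon?

A: Here the geometries have C6-H5 at 1.12 Å at the product end of the path and C6-H5 at 1.24 Å at the transition state. The forecast of 1.45 Å for C6-H5 came out 0.21 Å too long.

B: What about the bond that H5 leaves?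

A: That one shows C5-H5 at 1.11 Å at the reactant end of the path and C5-H5 at 1.63 Å at the transition state.

B: And the charges on the two carbons that exchange H5?

A: The charges are IAO charges and the bond orders are of Wiberg's kind, in the IAO basis, at B3LYP-D3(BJ)/def2-SVP. On the giving side the calculation has C5 with a charge of -0.08 e at the reactant end of the path and C5 with a charge of 0.17 e at the transition state. On the receiving side it has C6 with a charge of 0.42 e at the reactant end of the path and C6 with a charge of 0.29 e at the transition state.

B: How far has each bond come?

A: The three forming and breaking bonds carry a C6-H5 bond order of 0.61, a C5-H5 bond order of 0.24 and a C4-C6 bond order of 0.70. Beside them stands a C4-C5 bond order of 1.03. C6-H5 has made 68% of its change in bond order, and C5-H5 has made 74% of its change in bond order. C4-C6 has made 23% of its change in bond order. On average the three forming and breaking bonds stand at 55% of their change in bond order. The calculation reports a synchronicity of 0.71 at the transition state.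

B: And the sequence along the path?

A: Along the path C6-H5 changes before C4-C6, and along the path C5-H5 changes before C4-C6. Along the path the bonds change in one stage.

B: Where, then, does the saddle point stand?

A: The blind forecast that the transition state would be late does not hold: the transition state is central.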